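Which of the two orientations in which `COC(=O)C[C:5]#[N+:9][S-:2]` can add across the carbon-carbon double bond of `C/[CH:4]=[CH:1]/CC#N` has the lower barrier, and in what do the two transition states differ?

Both paths start from these two molecules, and both use the same reacting atoms. In the sulfur-bearing molecule the chain C5, N9, S2 carries a formal positive charge on N9 and a formal negative charge on S2. C5 is triple-bonded to N9 and bears the methylene group that leads on to the ester group. In the other molecule C1 and C4 are joined by the double bond; C4 bears a methyl group and C1 bears a cyanomethyl group. Each end of the chain, C5 and S2, takes one of these two carbons, and N9 stays between the ends. Either way the product holds a five-membered ring. The formal charges are gone from the drawn product. On each path C4-C1 drops to a single bond, and C5-N9 is drawn triple in the reactant and double in the product.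

The fork lies in which end of the chain meets which carbon. Path 1 is `COC(=O)C[C:5]#[N+:9][S-:2].C/[CH:4]=[CH:1]/CC#N>>COC(=O)C[C:5]1=[N:9][S:2][C@@H:1](CC#N)[C@@H:4]1C`. Here C5-C4 forms and S2-C1 forms in the same step. The methyl group ends up on the ring carbon bonded to C5, and the cyanomethyl group on the ring carbon bonded to S2. Path 2 is `COC(=O)C[C:5]#[N+:9][S-:2].C/[CH:4]=[CH:1]/CC#N>>COC(=O)C[C:5]1=[N:9][S:2][C@@H:4](C)[C@@H:1]1CC#N`. Here C5-C1 forms and S2-C4 forms in the same step. The cyanomethyl group now stands on the ring carbon bonded to C5, and the methyl group on the ring carbon bonded to S2.

For the transition states, bond orders are Wiberg bond orders in the IAO basis and charges are IAO charges, at B3LYP-D3(BJ)/def2-SVP. How far have the new bonds come on each path? How high is each barrier, and which path has the smaller one? In what do the two saddle points differ?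

Start with path 1. On average the two forming bonds stand at 28% of their change in bond order at the transition state of path 1, and the calculation finds a synchronicity of 0.92 at the transition state of path 1.

Path 2 comes next. On average the two forming bonds stand at 28% of their change in bond order at the transition state of path 2, and the optimised structure has a synchronicity of 0.98 at the transition state of path 2. At the transition state of path 2, C5-C1 and S2-C4 are about equally far along.

How high are the barriers? Unless something else is named, an energy here is an electronic energy at ωB97M-V/def2-TZVP on geometries from B3LYP-D3(BJ)/def2-SVP in the gas phase, and a barrier is counted from the separated molecules. With that convention, going from path 1 to path 2 raises the barrier in electronic energy above the separated molecules at ωB97M-V/def2-TZVP//B3LYP-D3(BJ)/def2-SVP in the gas phase by 3.0 kcal/mol, from 6.0 kcal/mol to 9.0 kcal/mol. Path 1 is favoured over path 2, of the paths computed.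

And the products of the two paths? The reaction energy in electronic energy between the separate, relaxed molecules of the two sides at ωB97M-V/def2-TZVP//B3LYP-D3(BJ)/def2-SVP in the gas phase on path 1, -55.3 kcal/mol, and that on path 2, -55.3 kcal/mol, are about the same.

Now the two saddle points side by side. On their position along the paths, the transition state is early in both paths. For the progress of the new bonds, the mean share of their change in bond order that the two forming bonds have made at the transition state of path 1, 28%, and that at the transition state of path 2, 28%, are about the same. For the balance between these bonds, the synchronicity at the transition state of path 2, 0.98, is larger than that at the transition state of path 1, 0.92.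

The charges on the reacting atoms remain. Across C5-C4 the calculation shows C5 with a charge of 0.12 e at the transition state of path 1 and C4 with a charge of -0.15 e. Across S2-C1 stand S2 with a charge of -0.01 e and C1 with a charge of -0.13 e.

Across C5-C1 the computed structure shows C5 with a charge of 0.10 e at the transition state of path 2 and C1 with a charge of -0.17 e. Across S2-C4 stand S2 with a charge of 0.03 e and C4 with a charge of -0.11 e.

For the sulfur atom on the two paths, the charge on S2 at the transition state of path 2, 0.03 e, is more positive than that at the transition state of path 1, -0.01 e.

For the method used on the geometries, the barrier in electronic energy above the separated molecules at B3LYP-D3(BJ)/def2-SVP in the gas phase on path 2, 2.4 kcal/mol, is higher than that on path 1, -0.2 kcal/mol.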